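`c1ccc(O/[CH:1]=[CH:7]/[CH2:3][O:8][CH:9]=[CH2:4])cc1>>c1ccc(O[C@@H:1]([CH2:4][CH:9]=[O:8])[CH:7]=[CH2:3])cc1`

`N#CC/[CH:1]=[CH:7]/[CH2:3][O:8][CH:9]=[CH2:4]>>N#CC[C@H:1]([CH2:4][CH:9]=[O:8])[CH:7]=[CH2:3]`

The pair shown is made of two reactions of a single class: from left to right as drawn, a Claisen-type [3,3]-sigmatropic rearrangement of an allyl vinyl or allyl aryl ether, sulfide or amine each time.

Both the phenoxy member and the cyanomethyl member have the same chain of six labelled atoms, running C1, C7, C3, O8, C9, C4. On each left-hand side stands an open-chain ether: O8 links C3 to a vinyl unit made of C9 and C4, and C3 is joined through C7 to C1. C7-C1 and C4-C9 are the double bonds of that chain. On each right-hand side stands an open-chain aldehyde with a vinyl end made of C7 and C3. The new bond on the right-hand side is C4-C1, and O8-C3 is gone. C9-O8 and C3-C7 are double bonds there, C4-C9 and C7-C1 single bonds. The one group that is changed sits on C1, an atom whose bonds change, on both sides of each reaction. In the phenoxy member, an unlabelled oxygen atom bonded to C1 carries a phenyl ring. In the cyanomethyl member, an unlabelled methylene carbon bonded to C1 carries the cyano group. On the right-hand side, C1 is a stereocentre bearing that group, C4, C7 and a hydrogen atom.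

Structures are not part of the comparison: reactants and products are those optimised at B3LYP-D3(BJ)/def2-SVP for both levels; either member's reaction energy is a difference between the reactant and the product, each at its lowest located minimum: right-hand side less left-hand side; only the level changes; the reaction energies stay electronic and in the gas phase; reaction energies are ranked with their signs, the more negative being the lower, and not ranked at 1.0 kcal/mol or less apart.

The phenoxy member's reaction energy at M06-2X/def2-TZVP amounts to -14.0 kcal/mol, the cyanomethyl member's to -15.4 kcal/mol; the cyanomethyl member's reaction energy is the lower of the two, by 1.4 kcal/mol.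

At ωB97M-V/def2-TZVP, -16.8 kcal/mol is computed as the reaction energy of the phenoxy member, -18.1 kcal/mol as that of the cyanomethyl member: a difference of 1.3 kcal/mol, and the cyanomethyl member lies lower.

The difference, the cyanomethyl member's reaction energy less the phenoxy member's, is what a formal exchange would cost or give: the cyanomethyl member's reaction forwards together with the phenoxy member's backwards.

From M06-2X/def2-TZVP to ωB97M-V/def2-TZVP, -2.8 kcal/mol is the shift of the phenoxy member's reaction energy and -2.7 kcal/mol that of the cyanomethyl member's; with its sign, the difference is -1.4 kcal/mol before and -1.3 kcal/mol after the change, 0.1 kcal/mol apart.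

Within the class (1,459 counted pairs from 1,490 reactions), a pair's difference changes by a median of 0.3 kcal/mol, against 2.6 kcal/mol for a reaction energy alone, both as sizes; in eight pairs out of ten the change is 0.5 kcal/mol or less; of 1,037 pairs with a lower member at M06-2X/def2-TZVP, that member is still the lower at ωB97M-V/def2-TZVP in 982, the other one in none, and the call is too close in 55; that count includes this pair.

Given a further pair from this class, no correction is applied: the difference at M06-2X/def2-TZVP is taken over at ωB97M-V/def2-TZVP, and eight times out of ten that misses by 0.5 kcal/mol or less; the ranking is kept in 982 of 1,037 ranked pairs; the 0.3 kcal/mol of a difference compares with 2.6 kcal/mol for a reaction energy on its own: at least double; whether either level is right in itself, these counts do not say.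

The rule, applied to this pair, misses by 0.1 kcal/mol, within the 0.5 kcal/mol allowed; and the cyanomethyl member keeps the lower reaction energy from M06-2X/def2-TZVP to ωB97M-V/def2-TZVP.

How often such an estimate holds was counted on some computed cases of the class; for further cases it may hold less often.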